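The bonds to be made and the bonds to be changed carry their atom labels in `C[c:7]1o[c:5](N)[c:2](N)[c:8]1C>>C[C:7]12O[C:5]1(N)[C:2](N)=[C:8]2C`. The class of this step gathers steps that start from one molecule, drawn from a public data set and recomputed at one level, in each of which, as here, a carbon-carbon bond forms, an aromatic carbon-carbon bond becomes a double bond, two aromatic carbon-carbon bonds become single bonds and two aromatic carbon-oxygen bonds become single bonds. Membership goes by the changing bonds and by which of them share an atom, not by what else the molecule bears; the largest member has 10 non-hydrogen atoms.

C5-C7 is the one new bond, and nothing in the drawing breaks outright. C5-C2 drops to a single bond, C7-C8 drops to a single bond, and C2-C8 rises to a double bond. The starting molecule is a furan with a substituent on every ring carbon. C5 and C7 are the two carbons bonded to the ring oxygen, and C2 and C8 are the other two ring carbons, bonded to each other. C5 and C2 each carry an amino group, and C7 and C8 each carry a methyl group. The new bond joins the two carbons that flank the oxygen.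

The product is bicyclic, and C5-C7 is the edge shared by its two rings. The oxygen, singly bonded to C5 and to C7, forms a three-membered ring with them. C5, C2, C8 and C7 form a four-membered ring that holds the double bond. C5 now bears the oxygen, C2, C7 and its amino group; C7 bears the oxygen, C5, C8 and its methyl group. C2 and C8 are the two alkene carbons of the four-membered ring.

B3LYP-D3(BJ)/def2-SVP for energies, geometries and harmonic frequencies alike, an ideal gas at 298.15 K and 1 atm; in this class one molecule passes through the saddle point, and barriers count from the minimum at the reactant end of the path. To reach a free energy of activation the electronic barrier is corrected for zero-point energy, for thermal enthalpy and, through minus the temperature times its change, for entropy. A correction of -2.6 kcal/mol leads from this step's barrier of 88.1 kcal/mol in electronic energy to 85.5 kcal/mol in free energy. Among 57 steps of this class the correction runs from -3.5 kcal/mol to -1.8 kcal/mol in four cases of five, with -2.7 kcal/mol as its median; the step told here lies inside that range. An estimate for a further step of the class: its electronic barrier with 2.7 kcal/mol taken off, give or take 0.9 kcal/mol; at least four counted steps in five bear that out. 88.1 kcal/mol less 2.7 kcal/mol leaves 85.4 kcal/mol; computed: 85.5 kcal/mol; the gap, 0.1 kcal/mol, lies inside the margin.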